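The reaction as drawn, `O=c1o[cH:8][c:4](-c2ccccc2)[cH:5][cH:2]1.Br[C:1]#[CH:9]>>O=C1O[C@H:8]2[C:4](c3ccccc3)=[CH:5][C@@H:2]1[CH:9]=[C:1]2Br`, puts a ring oxygen next to C8, a phenyl group on C4 and the ring carbonyl carbon next to C2, with bromine on C1 of the alkyne. The step drawn here, read from left to right, is a Diels-Alder reaction of a 2-pyrone with an alkyne. The six-membered ring of the pyrone `O=c1[cH:2][cH:5][c:4](-c2ccccc2)[cH:8]o1` holds five carbons and one oxygen. Four of these carbons are bonded in a row, C8, C4, C5, C2: C8 bears one hydrogen and the ring oxygen, C4 bears the phenyl group and no hydrogen, C5 bears one hydrogen, and C2 bears one hydrogen and the carbonyl carbon. As drawn, this row has the double bonds C4-C8 and C2-C5, linked by the single bond C5-C4. The ring oxygen and the carbonyl group stand outside the bonds that change. The alkyne `[CH:9]#[C:1]Br` has two carbons joined by the triple bond C9-C1: C1 bears bromine and C9 bears hydrogen. Two new bonds form: C2-C9 joins the hydrogen-bearing alkyne carbon to the carbon beside the carbonyl group, and C8-C1 joins the bromine-bearing alkyne carbon to the carbon beside the ring oxygen. C2-C5 drops to a single bond, C4-C8 drops to a single bond, C5-C4 rises to a double bond, and C9-C1 drops to a double bond. The product is bicyclic: a new six-membered carbon ring runs through C2, C5, C4, C8, C1 and C9, and the carbonyl carbon and ring oxygen link C2 to C8. C8 now bears hydrogen, the ring oxygen, C4 and C1; C2 bears hydrogen, the carbonyl carbon, C5 and C9; bromine sits on the new double bond at C1, and the phenyl group on the new double bond at C4. In this class two molecules meet at the saddle point; level, geometries and harmonic frequencies: B3LYP-D3(BJ)/def2-SVP, gas phase; both barriers count from the separated molecules. Vibrations keep half a quantum each even at absolute zero: the zero-point energy; its change on the way to the saddle point goes into the barrier. The barrier goes from 16.6 kcal/mol in electronic energy to 17.2 kcal/mol with zero-point energy: by +0.6 kcal/mol. Four in five of 157 counted reactions of the class show a correction from +0.5 kcal/mol to +1.0 kcal/mol, median +0.7 kcal/mol. Among these reactions a correction of +0.7 kcal/mol brought the electronic barrier to the one with zero-point energy, within a margin of 0.3 kcal/mol, in at least four cases in five. This reaction's own sum, 17.3 kcal/mol, misses the computed 17.2 kcal/mol by 0.1 kcal/mol: inside the margin.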